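Look at the two carbons on either side of the carbonyl group in the reaction as drawn, and at what each one carries: `C[C@H:8]1[C:6](=[O:2])[CH2:9][CH:4]=[C:1]1c1ccccc1F>>C/[CH:8]=[C:1](\c1ccccc1F)[CH:4]=[CH2:9].[C-:6]#[O+:2]`. The step drawn here, read from left to right, is a cheletropic loss of carbon monoxide from a cyclic ketone to a diene.

What do you see on the reacting atoms? C8 bears a methyl group and one hydrogen, and it is the one stereocentre drawn in the reactant. C9, the other neighbour of the carbonyl carbon C6, is a methylene with two hydrogens. C1 carries an ortho-fluorophenyl group, and C4 carries one hydrogen.

How are these atoms linked? Count round the ring of the reactant: C8, C6, C9, C4, C1 and back to C8, a five-membered ring of carbons. O2 is doubly bonded to C6, and a second double bond joins C1 and C4. Each neighbour of C6 is thus one bond away from that alkene: C8 through C1, C9 through C4.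

Which bonds change? C8-C6 breaks, and C9-C6 breaks. No bond forms as drawn. C8-C1 rises to a double bond, C4-C9 rises to a double bond, and C1-C4 drops to a single bond. C6-O2, a double bond in the ketone, is a triple bond in carbon monoxide, where C6 has a formal negative charge and O2 a formal positive one.

And what is new in the organic product, `[CH2:9]=[CH:4]/[C:1](=[CH:8]/C)c1ccccc1F`? You now have an open chain in place of the five-membered ring. The stereocentre at C8 is gone, and C9 is a terminal methylene. Across the double bond at C8, the methyl group and the ortho-fluorophenyl group stand on the same side as drawn.

B3LYP-D3(BJ)/def2-SVP, gas phase, for energies, geometries and harmonic frequencies alike; in this class one molecule passes through the saddle point, and both barriers count from the reactant at its lowest located minimum. Zero-point energy is what a molecule's vibrations keep at absolute zero; a barrier takes in its change from starting point to saddle point. The barrier goes from 52.9 kcal/mol in electronic energy to 50.4 kcal/mol with zero-point energy: by -2.5 kcal/mol. 383 reactions of the class are counted: their median correction is -2.5 kcal/mol, and four of five run from -2.8 kcal/mol to -2.3 kcal/mol. Among these reactions a correction of -2.5 kcal/mol brought the electronic barrier to the one with zero-point energy, within a margin of 0.3 kcal/mol, in at least four cases in five. 52.9 kcal/mol less 2.5 kcal/mol leaves 50.4 kcal/mol; computed: 50.4 kcal/mol; the gap, 0.0 kcal/mol, lies inside the margin.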